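Notes on this one, for later. The forecaster saw the drawn structures and the list of bonds that change, and none of the computed numbers.

The step as drawn is `N(c1ccccc1)c1sc2[c:9](nnnc2n1)[Cl:6].c1[c:1]([O-:4])ccc(c1)F>>[Cl-:6].c12nc(sc1[c:9](nnn2)[O:4][c:1]1ccc(F)cc1)Nc1ccccc1`. As drawn, the step is an attack of an anion on an aromatic carbon that carries a halogen.

The substrate is a fused pair of rings: a six-membered ring with three nitrogens in a row, sharing an edge with a five-membered ring that holds sulfur and nitrogen and bears an anilino group. In the substrate, C9 bears Cl6 and has one of those nitrogens as a neighbour. The 4-fluorophenoxide carries its formal negative charge on O4, which is bonded to C1. As drawn, C9-O4 forms and Cl6-C9 breaks, and chlorine leaves as chloride.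

The forecaster expected C9 to be strongly activated, because negative charge entering the ring could spread onto two of the three adjacent ring nitrogens. The forecaster judged that the 4-fluorophenoxide would be a fairly good oxygen nucleophile. The forecaster argued that an anion would meet little intrinsic resistance at such a carbon. The forecaster assumed a cost too, because a contact from the anilino hydrogen to the phenoxide oxygen would weaken when O4 moved over to C9. The forecaster concluded that a balance of activation and cost would set the barrier. The forecaster reasoned that the forming C9-O4 bond would remain long at the transition state. The forecaster expected Cl6-C9 to stretch only moderately, because the ring would absorb the charge before chloride had to depart.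

Now the computed side. A neural network potential named OrbMol v2 gave both energies and geometries. The measure is gas-phase free energy (298 K, 1 atm, Grimme's treatment of low modes), from the complex of both partners.

The climb comes out as a 12.4 kcal/mol barrier. The blind guess of 10.0 kcal/mol for the barrier lay 2.4 kcal/mol too low. The step as a whole carries a -23.2 kcal/mol reaction energy between the path's two minima, the products staying together as one complex. The barrier starts from one arrangement and conformer of the partners, and a lower one may exist.

On to the geometry, and to what the bonds look like. Wiberg bond orders and charges were taken from GFN2-xTB. In the product the calculation returns C9-O4 at 1.35 Å at the path's product end. The saddle point shows a C9-O4 length of 1.94 Å in the transition structure. The forecast of 1.95 Å for C9-O4 came out 0.01 Å too long.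

The same structure has C9-O4 with a bond order of 0.35, and on the other side of O4 stands C1-O4 with a bond order of 1.23. For the leaving chlorine, the saddle point has Cl6-C9 with a bond order of 0.92. The optimised reactant has Cl6-C9 measuring 1.72 Å at the reactant end of the path, and the saddle point has a Cl6-C9 distance of 1.76 Å in the transition state. The guess of 1.88 Å for Cl6-C9 came out 0.12 Å too long. The potential stands in for ωB97M-V with def2-TZVPD. To match DFT on similar steps, the energy of the saddle point was lowered by three tenths of a kcal/mol.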